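The bonds to be made and changed can be read off the drawn step, `O=C(C[C@@H](O)CCc1ccc(O)cc1)/[CH:3]=[CH:2]/c1ccc(O)c(O)c1.C1[CH:5]=[CH:9][CH:7]=[CH:4]1>>O=C(C[C@@H](O)CCc1ccc(O)cc1)[C@H:3]1[C@H:2](c2ccc(O)c(O)c2)[C@@H:5]2C[C@H:4]1[CH:7]=[CH:9]2`. C2-C5 forms, and C3-C4 forms. C3-C2 turns into a single bond, C5-C9 turns into a single bond and C7-C4 drops to a single bond, while C9-C7 rises to a double bond. This is a Diels-Alder reaction.

What sits on the reacting atoms? C3 carries the carbonyl carbon of the side chain, and C2 carries a phenyl ring with two hydroxyl groups. On the other partner, C5 and C4 are the ends of the diene, linked through the methylene carbon of the ring, and in the product that carbon bridges C5 and C4. The chain beyond the carbonyl group, with its hydroxyl group and its second phenol ring, holds none of the labelled atoms. Both geometries and energies were obtained with OrbMol v2 (a neural network potential). The potential stands in for ωB97M-V/def2-TZVPD. A small network trained on similar steps at the potential's target DFT level corrected geometries and energies alike.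

The ends of the alkene bear different groups. Do C2-C5 and C3-C4 look alike at the saddle point, or is one of them the tighter? C3-C4 at the saddle point, 2.32 Å, is longer than C2-C5, 2.09 Å. Against these lengths stand C2-C5 measuring 1.57 Å at the product end and C3-C4 measuring 1.57 Å at the product end.

Another measure comes in now: GFN2-xTB provided the Wiberg bond orders and the charges. What do the new links carry at the transition state, and what is left of the drawn double bonds? The forming bonds show a C2-C5 bond order of 0.38 at the saddle and a C3-C4 bond order of 0.25. The alkene link has a C3-C2 bond order of 1.39. The diene ring shows a C5-C9 bond order of 1.42, a C9-C7 bond order of 1.40 and a C7-C4 bond order of 1.49.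

Which molecule gives electrons to the other? The cyclopentadiene has given up electron density at the transition state, and the substrate has taken up electron density at the saddle point.

What is the barrier, and where does the step finish? For what comes now, gas-phase electronic energy is meant, measured from the separated molecules. This step has a 12.0 kcal/mol barrier. It closes with a -24.6 kcal/mol reaction energy, between the isolated, relaxed molecules of both sides. The path started from one starting conformer. The carbonyl group on the alkene lies under the diene (endo), and the other approach is not told here.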